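In the reaction `COC(=O)[C:4]1=[CH:2][C@@H:8]2[C@@H](Cl)[C@H](C)[C@H:6]1[O:3][C:7]2=O>>COC(=O)[C:4]1=[CH:6][C@@H](C)[C@H](Cl)[CH:8]=[CH:2]1.O=[C:7]=[O:3]`, the reactant carries a methyl ester group on C4, which is doubly bonded to C2 and singly bonded to C6. C6 also bears a hydrogen and the oxygen O3, and its remaining neighbour is a carbon with a methyl group. C8 bears a hydrogen and is bonded to C2 and to the carbonyl carbon C7, and its remaining neighbour is a carbon with a chlorine atom. The carbons bearing the methyl group and the chlorine atom are bonded to each other. The all-carbon ring of the reactant has six atoms. A chain of two atoms, O3 and C7, joins C6 to C8, and C7 also bears a carbonyl oxygen. Two bonds break in this step: C8-C7 breaks and C6-O3 breaks. This releases the O3-C7 unit, and O3-C7 rises to a double bond, giving carbon dioxide, in which C7 bears both oxygens. In the carbon ring, C8-C2 rises to a double bond, C4-C6 rises to a double bond, and C2-C4 drops to a single bond. The new ring product is a cyclohexadiene, with C8 and C6 each bearing one hydrogen. Of this reaction's class 30 reactions are computed by us and summarised on a card (the numbers of one class's reactions, counted together); each is, as drawn, a retro-Diels-Alder loss of carbon dioxide from the bicyclic adduct of a 2-pyrone and an alkene; these reactions all start from the adduct of 2-pyrone, methyl 2-pyrone-3-carboxylate or methyl 2-pyrone-5-carboxylate, and an alkene that bears two or three groups on its double bond. The setting: electronic energy, ωB97M-V/def2-TZVP//B3LYP-D3(BJ)/def2-SVP, the gas phase; a barrier is measured from the minimum at the reactant end of the path. The card's barriers have a median of 38.5 kcal/mol; eight of ten lie between 37.2 kcal/mol and 40.1 kcal/mol. For a member left out, the estimate by the others' median lies 1.2 kcal/mol from its calculated barrier on the mean; it comes within two kcal/mol for 93% of the members. For this reaction, left out of the count, the card says 38.4 kcal/mol. Computed, this reaction's barrier comes to 38.8 kcal/mol. Held against the range that eight in ten of the card's barriers fill, this barrier lies inside it. The estimate missed by 0.4 kcal/mol, too low; that is smaller than the card's mean error of 1.2 kcal/mol. At the saddle point, C8-C7 spans 1.77 Å to 1.85 Å over the card's middle eight tenths, is estimated at 1.81 Å and calculated at 1.84 Å; C6-O3 spans 2.11 Å to 2.23 Å over the card's middle eight tenths, is estimated at 2.17 Å and calculated at 2.12 Å.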